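The question is this: what happens, bond by bond and in energy, when the carbene `[Cl:4][C:5][Cl:1]` meets the alkyne `C[C:9]#[C:6]C(F)F`, and how high is the barrier on the way to `CC1=C(C(F)F)C1(Cl)Cl`?

C5 carries two chlorine atoms, Cl4 and Cl1, and nothing else. The triple bond runs between C9 and C6. C9 bears a methyl group, and C6 bears a difluoromethyl group, so the two alkyne carbons carry different substituents. The difluoromethyl carbon has two fluorine atoms and one hydrogen.

As drawn, from left to right, this step is an addition of a singlet carbene to an alkyne (a cyclopropene forms).

The product has a three-membered ring. Two bonds form, C5-C9 and C5-C6. C9-C6 is drawn triple in the alkyne and double in the product. The methyl group stays on C9, the difluoromethyl group stays on C6, and both chlorine atoms stay on C5.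

By bond order is meant the Wiberg bond order in the IAO basis.

From the structures one would expect C5 to add across C9 and C6 in a single event. The forecaster pictured a side-on approach, with the empty orbital of the carbene taking density from the pi bond and its lone pair giving density back. The forecaster reasoned that the carbene would stay close to both alkyne carbons and that a stepwise route would gain no charge-separated intermediate. One stage through one transition state was therefore expected.

The forecaster judged that the carbene would behave as an electrophile. The methyl group was thought to donate weakly, and the difluoromethyl group was expected to deplete density on C6, but taking C6 for the electron-poor end was probably a mistake, as both groups normally polarize the pi bond toward C6. On the forecaster's premise, an electrophilic carbene should lean toward the methyl-bearing end, and C5-C9 should change before C5-C6.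

For the height of the barrier, the forecaster reasoned that it would depend mainly on the density in the alkyne and on the stabilization the carbene would give up as the chlorine lone pairs stop delocalizing into its empty orbital. The forecaster thought that an alkyne would react less readily than an alkene and that the difluoromethyl group would deactivate the pi system further. The forecaster also reasoned that an exothermic step with a reactive carbene should have an early transition state, with the forming bonds still long.

Now the calculation, followed along the path from the reactant end. Unless something else is named, an energy here is an electronic energy at B3LYP-D3(BJ)/def2-SVP in the gas phase, and a barrier is counted from the complex of the two partners.

The atoms to watch are C5, C9 and C6, and in the calculation at 3% of the stretch of the path in which the bonds change the electronic energy at B3LYP-D3(BJ)/def2-SVP in the gas phase is 0.9 kcal/mol above the complex of the two partners, with C5-C9 at 2.55 Å (bond order 0.09), C5-C6 at 2.80 Å (0.10).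

Where does the transition state lie? The transition state lies at 25% of the stretch of the path in which the bonds change. Two distances describe the molecule there: at 25% of the stretch of the path in which the bonds change the electronic energy at B3LYP-D3(BJ)/def2-SVP in the gas phase is 2.2 kcal/mol above the complex of the two partners, with C5-C9 at 2.17 Å (bond order 0.27), C5-C6 at 2.58 Å (0.24).

How high is this saddle point? The calculation gives a barrier in electronic energy above the complex of the two partners at B3LYP-D3(BJ)/def2-SVP in the gas phase that comes to 2.2 kcal/mol. Beside it stands a barrier in electronic energy above the complex of the two partners at ωB97M-V/def2-TZVP//B3LYP-D3(BJ)/def2-SVP in the gas phase that comes to 5.0 kcal/mol.

The blind forecast of 10.0 kcal/mol for the barrier in electronic energy above the complex of the two partners at B3LYP-D3(BJ)/def2-SVP in the gas phase was 7.8 kcal/mol too high.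

On the position of the saddle point, the blind forecast that the transition state would be early holds: judged by how far the bond changes have come, the transition state is early.

How do the two forming bonds compare at the transition state? At the transition state, C5-C9 and C5-C6 are about equally far along. Regarding their sequence along the whole path: the blind forecast that C5-C9 would change before C5-C6 along the path has the numbers leaning for it: they put C5-C9 ahead, most clearly in distance, though not by enough on every measure for a firm call.

The forecast that the path would run in one stage holds: along the path the bonds change in one stage.

One more point of the path remains to be read, with the same two distances from C5 to the alkyne carbons. The optimised path has at 99% of the stretch of the path in which the bonds change the electronic energy at B3LYP-D3(BJ)/def2-SVP in the gas phase is 45.6 kcal/mol below the complex of the two partners, with C5-C9 at 1.44 Å (bond order 1.01), C5-C6 at 1.63 Å (0.89).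

At 99% of that stretch the path is not yet at its end: the energy there lies 20.4 kcal/mol above the minimum at the product end of the path. The whole step comes to a reaction energy of -66.0 kcal/mol in electronic energy between the minima at the two ends of the path at B3LYP-D3(BJ)/def2-SVP in the gas phase.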